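We begin at the whiteboard with the ring in which the bonds change, and we write out the step that contains it: `CO[C:2](=[CH2:7])[O:1][CH2:6][C:4](c1ccc(Cl)cc1)=[CH2:5]>>CO[C:2]([CH2:7][CH2:5][C:4](c1ccc(Cl)cc1)=[CH2:6])=[O:1]`. On the left, C2 carries the methoxy group, O1 and a double bond to C7. O1 is joined to C6, C6 is joined to C4, and C4 carries the para-chlorophenyl group and a double bond to C5. Now we walk round O1, C2, C7, C5, C4 and C6. The C7-C5 bond forms and the O1-C6 bond breaks. On the right, C2-O1 has risen to a double bond and C7-C2 has dropped to a single bond. C6-C4 has also risen to a double bond, and C4-C5 has dropped to a single bond. C2 now belongs to a methyl ester, and the para-chlorophenyl group stands on a terminal alkene.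

The step drawn here, read from left to right, is a Claisen-type [3,3]-sigmatropic rearrangement of an allyl vinyl or allyl aryl ether, sulfide or amine.

The saddle point and the minima on both sides are optimised at B3LYP-D3(BJ)/def2-SVP in gas phase. At the saddle point, the reacting atoms form a ring of six atoms, and its shape is a boat. Every other level we look at is a single point on those same structures. So we have three questions on the board. How high is the barrier? What is the reaction energy? How far do these numbers differ from level to level?

For the energies, energies are given in electronic energy at B3LYP-D3(BJ)/def2-SVP in the gas phase and a barrier is counted from the reactant at its lowest located minimum, unless something else is named. We start at the level of the geometry, where the calculation finds a 20.8 kcal/mol barrier at B3LYP-D3(BJ)/def2-SVP in the gas phase, in electronic energy, above the reactant at its lowest located minimum. Across the whole step, it finds a reaction energy of -36.0 kcal/mol at B3LYP-D3(BJ)/def2-SVP in the gas phase, in electronic energy, between the reactant and the product, each at its lowest located minimum.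

Next we keep the basis set and the structures. On those same geometries we write down a 24.3 kcal/mol barrier at B3LYP/def2-SVP//B3LYP-D3(BJ)/def2-SVP in the gas phase, in electronic energy, above the reactant at its lowest located minimum. In electronic energy in the gas phase, the change from B3LYP-D3(BJ)/def2-SVP to B3LYP/def2-SVP//B3LYP-D3(BJ)/def2-SVP raises the barrier, counted from the reactant at its lowest located minimum, by 3.5 kcal/mol. For the whole step, we write down a reaction energy of -35.0 kcal/mol at B3LYP/def2-SVP//B3LYP-D3(BJ)/def2-SVP in the gas phase, in electronic energy, between the reactant and the product, each at its lowest located minimum.

Last, we change functional and basis set at once. On the board now stands a 26.4 kcal/mol barrier at M06-2X/6-311+G(d,p)//B3LYP-D3(BJ)/def2-SVP in the gas phase, in electronic energy, above the reactant at its lowest located minimum. Beside it we put a reaction energy of -35.3 kcal/mol at M06-2X/6-311+G(d,p)//B3LYP-D3(BJ)/def2-SVP in the gas phase, in electronic energy, between the reactant and the product, each at its lowest located minimum. In electronic energy in the gas phase, the change from B3LYP-D3(BJ)/def2-SVP to M06-2X/6-311+G(d,p)//B3LYP-D3(BJ)/def2-SVP raises the barrier, counted from the reactant at its lowest located minimum, by 5.6 kcal/mol.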